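`C/[C:3](N)=[N:7]/[CH2:9][NH:4]C`

A: Start with the ring of four atoms at the saddle point: C3, N7, C9 and N4. In the reactant `C/[C:3](N)=[N:7]/[CH2:9][NH:4]C` three of the ring's sides already stand in a chain, C3 double-bonded to N7, N7 single-bonded to C9, and C9 carrying the methylamino nitrogen N4.

B: And the fourth side of the ring?

A: That is N4-C3, the bond that forms. C9-N4 breaks in the same step. The methylamino group leaves the methylene carbon and lands on the amidine carbon.

B: What happens to the two bonds in between?

A: C3-N7 drops to a single bond, and C9-N7 rises to a double bond. The product `C[C:3](N)([N:7]=[CH2:9])[NH:4]C` has C3 with four single bonds: to its methyl group, to the amino group, to N4 and to N7. C9 ends as a terminal methylene double-bonded to N7.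

B: So one bond forms and one breaks, and the double bond moves across N7. How high is the saddle point, and does the number depend on the level chosen?

A: The convention comes before any energy: barriers are counted from the minimum at the reactant end of the path; unless something else is named they are given in electronic energy, in the gas phase, at B3LYP-D3(BJ)/def2-SVP. All three stationary points were optimised there, and the other levels are single points on those structures.

B: Then give me all the levels side by side.

A: For this migration, with the saddle point and the minima on both sides kept as optimised at B3LYP-D3(BJ)/def2-SVP, the barrier in electronic energy above the minimum at the reactant end of the path in the gas phase comes to 70.1 kcal/mol at B3LYP-D3(BJ)/def2-SVP, 69.1 kcal/mol at M06-2X/def2-TZVP and 67.8 kcal/mol at ωB97M-V/def2-TZVP.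

B: What separates the geometry's own level from the range-separated one?

A: Taking those two, in electronic energy in the gas phase, the change from B3LYP-D3(BJ)/def2-SVP to ωB97M-V/def2-TZVP//B3LYP-D3(BJ)/def2-SVP lowers the barrier, counted from the minimum at the reactant end of the path, by 2.2 kcal/mol.

B: The product has traded an amidine for a carbon with three nitrogen neighbours. Where does it lie relative to the reactant?

A: At the geometry's own level the calculation finds a reaction energy in electronic energy between the minima at the two ends of the path at B3LYP-D3(BJ)/def2-SVP in the gas phase that comes to 18.4 kcal/mol.

B: And on the same structures with the other two?

A: The next level yields a reaction energy in electronic energy between the minima at the two ends of the path at M06-2X/def2-TZVP//B3LYP-D3(BJ)/def2-SVP in the gas phase that comes to 15.8 kcal/mol.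

B: The remaining one?

A: There the step has a reaction energy in electronic energy between the minima at the two ends of the path at ωB97M-V/def2-TZVP//B3LYP-D3(BJ)/def2-SVP in the gas phase that comes to 15.5 kcal/mol.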